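What could the forecaster see, and what not? It had the two drawn structures, `[CH2:1]=[CH:3][O:6][CH2:2][C:9]#[C:7]O[Si](C)(C)C` and `[CH2:2]=[C:9]=[C:7]([CH2:1][CH:3]=[O:6])O[Si](C)(C)C`, the list of bonds that change, and the name of the method. It had no energy, no distance and no bond order. The drawings alone already tell a good deal. A vinyl group is attached through O6 to the methylene carbon C2, which is attached to the alkyne carbon C9, and the other alkyne carbon C7 carries the trimethylsiloxy group. In the product C1-C7 is a new bond and O6-C2 is lost. C3-O6 rises to a double bond, and C1-C3 drops to a single bond. C2-C9 rises to a double bond, and with C9 doubly bonded on either side an allene stands where the alkyne was. The atoms C1, C3, O6, C2, C9 and C7 close a ring of six at the transition state.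

How did the forecaster get from there to a barrier? The forecaster pictured some cationic character on the propargyl fragment and some anionic character on the oxygen at the transition state. It reasoned that the oxygen substituent on C7 should stabilise positive character at that carbon and thus bring the barrier down from that of an unsubstituted parent. The forecaster thought that the alkyne geometry would push the barrier up again. It also expected the loss of conformational freedom in a cyclic transition state to add a penalty in free energy. For the geometry, the forecaster expected a long forming carbon-carbon bond and a stretched breaking carbon-oxygen bond. In the forecaster's view the siloxy group should stretch both distances further. The forecaster judged that the bonds would be about midway in their change, and it concluded that the transition state would be central.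

Now to what has to be known, one thing at a time. Does the ring of six really carry the whole change in one go? On this point, the path has a single stage.

How far apart are C1 and C7 at the saddle point? The optimised structure has C1-C7 at 2.15 Å at the transition state, on the way to C1-C7 at 1.51 Å at the product end of the path. Here the blind forecast of 2.32 Å for C1-C7 at the transition state came out 0.17 Å too long.

And the bond that has to go? It starts as O6-C2 at 1.43 Å at the reactant end of the path and is found as O6-C2 at 1.78 Å at the transition state. The forecast of 1.95 Å for O6-C2 came out 0.17 Å too long.

Distances alone do not tell how much bonding is left, and a second measure is needed, which first wants a definition: by bond order is meant the Wiberg bond order in the IAO basis, by charge the IAO charge, at B3LYP-D3(BJ)/def2-SVP. At the saddle point the calculation finds C1-C7 with a bond order of 0.34 at the transition state and O6-C2 with a bond order of 0.53. The four bonds of the ring that only change their order appear as C3-O6 with a bond order of 1.35, C2-C9 with a bond order of 1.37 and C1-C3 with a bond order of 1.51, along with C9-C7 with a bond order of 2.23. Set against the whole change from one end of the path to the other, C1-C7 has made 34% of its change in bond order, and O6-C2 has made 43% of its change in bond order. For the pair, the two forming and breaking bonds have made 38% of their change in bond order on average. As to where on the path the saddle point lies, the blind forecast that the transition state would be central does not hold: this is an early transition state.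

How high is it? An energy means nothing until its convention is fixed: the level is ωB97M-V/def2-TZVP//B3LYP-D3(BJ)/def2-SVP in the gas phase and the energies are given in free energy (harmonic, 1 atm), unless something else is named; a barrier is counted from the minimum at the reactant end of the path. Where does the path end? Across the whole step the computed result is a -25.1 kcal/mol reaction energy in free energy (harmonic, 1 atm) between the minima at the two ends of the path at ωB97M-V/def2-TZVP//B3LYP-D3(BJ)/def2-SVP in the gas phase. Does a surrounding medium matter to the climb? For the polar case, going from the gas phase to the SMD (solvation model based on density) continuum model of acetonitrile at B3LYP-D3(BJ)/def2-SVP, in electronic energy, moves the barrier, counted from the reactant at its lowest located minimum, by 1.0 kcal/mol, which counts as about the same. How much hangs on the functional? One alternative yields a 31.1 kcal/mol barrier in free energy (harmonic, 1 atm) above the minimum at the reactant end of the path at M06-2X/def2-TZVP//B3LYP-D3(BJ)/def2-SVP in the gas phase. The geometry's own method returns a 25.4 kcal/mol barrier in free energy (harmonic, 1 atm) above the minimum at the reactant end of the path at B3LYP-D3(BJ)/def2-SVP in the gas phase. The climb in question comes out as a 29.1 kcal/mol barrier in free energy (harmonic, 1 atm) above the minimum at the reactant end of the path at ωB97M-V/def2-TZVP//B3LYP-D3(BJ)/def2-SVP in the gas phase. Against that value, the blind forecast of 28.0 kcal/mol for the barrier in free energy (harmonic, 1 atm) above the minimum at the reactant end of the path at ωB97M-V/def2-TZVP//B3LYP-D3(BJ)/def2-SVP in the gas phase came out 1.1 kcal/mol too low, which counts as a hit.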